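Look first at the groups on the reacting atoms, as you find them in this reaction: `COC(=O)[C:2](/[CH:3]=[N:8]/c1ccc(OC)cc1)=[N+:6]=[N-:7]>>COC(=O)[c:2]1[cH:3][n:8](-c2ccc(OC)cc2)[n:7][n:6]1`. The step drawn here, read from left to right, is a ring closure of an alpha-diazoimine to a 1,2,3-triazole.

What do you see at C2 on the left? C2 carries a methyl ester group, is joined by a single bond to C3, and is doubly bonded to N6, which is doubly bonded in turn to the end nitrogen N7. That is the diazo unit, with a formal plus charge on N6 and a formal minus charge on N7. And C3? It bears one hydrogen and a double bond to N8, the imine nitrogen. What does N8 carry? A phenyl ring with a methoxy group para to the point of attachment. The left side is one open-chain molecule, and its reacting chain runs N8, C3, C2, N6, N7.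

What stands on the right? A five-membered ring of two carbons and three nitrogens, running C2, C3, N8, N7, N6 and back to C2. Which bond is new? N8-N7 forms, and this one bond closes the ring. Which bond is gone? None, as drawn. Now write the ring with alternating single and double bonds: C3-C2 rises to a double bond, and N8-C3 and C2-N6 each drop to a single bond. N8 ends up with three single bonds, to C3, N7 and the aryl ring. The formal charges on N6 and N7 are gone from the product.

One set of geometries, optimised at B3LYP-D3(BJ)/def2-SVP, serves both levels; by reaction energy is meant the difference between the reactant and the product, each at its lowest located minimum; all energies are electronic energies in the gas phase. For this step the calculation gives a reaction energy of -14.5 kcal/mol at B3LYP-D3(BJ)/def2-SVP and of -19.6 kcal/mol at ωB97M-V/def2-TZVP, a shift of -5.1 kcal/mol. Among the 92 steps counted for this class, the shift has its median at -4.5 kcal/mol; -5.7 kcal/mol to -3.9 kcal/mol holds eight of ten; among those counted, this step lies inside that span. For a further step of this class, the estimate of the reaction energy at ωB97M-V/def2-TZVP is the value at B3LYP-D3(BJ)/def2-SVP less 4.5 kcal/mol, give or take 1.2 kcal/mol, as far as that span reaches from the median; it is the shift's spread that the margin measures: how near either level comes to the true value is another matter. Worked on this step, -14.5 kcal/mol less 4.5 kcal/mol makes -19.0 kcal/mol; the value computed at ωB97M-V/def2-TZVP is -19.6 kcal/mol, 0.6 kcal/mol away, inside the margin.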